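`CCc1ccc[n:2][c:4]1[N:8]=[N+:5]=[N-:9]`

The bonds at stake are N2-N9, C4-N8 and N5-N9, in the step `CCc1ccc[n:2][c:4]1[N:8]=[N+:5]=[N-:9]>>CCc1ccc[n:2]2[c:4]1[n:8][n:5][n:9]2`. The step drawn here, read from left to right, is an azide-tetrazole ring closure.

The reactant `CCc1ccc[n:2][c:4]1[N:8]=[N+:5]=[N-:9]` has a six-membered ring with one ring nitrogen, N2. The azide chain stands on C4, the ring carbon bonded to N2, and runs from N8 through N5 to N9. The ethyl group stands on the other ring neighbour of C4. As drawn, N5 bears a positive formal charge and N9 a negative one. The drawn product `CCc1ccc[n:2]2[n:9][n:5][n:8][c:4]12` shows neither formal charge, and it has a five-membered ring fused to the six-membered ring. The atoms of the new ring are N2, C4, N8, N5 and N9.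

N2-N9 is the one new bond, and as drawn none has to break. It closes the ring. In the product's Kekulé form, C4-N8 becomes double and N5-N8 and N2-C4 end single, while N5-N9 stays double, so its change has to be read from computed bond orders. The bond orders are of Wiberg's kind, in the IAO basis. By these computed orders, the order of C4-N8 goes up and the order of N5-N9 goes down.

The structures leave the path itself open. How high does the saddle point stand above the reactant end? Where does it lie on the stretch in which the bonds change? In how many stages do the bonds change? And where does the new bond reach the midpoint of its own change?

These questions need a common footing for the energies. The level is B3LYP-D3(BJ)/def2-SVP in the gas phase and the energies are given in electronic energy, unless something else is named; a barrier is counted from the minimum at the reactant end of the path.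

One distance can be followed along the path: the separation of N2 and N9, the two atoms of the new bond. At 27% of the stretch of the path in which the bonds change the electronic energy at B3LYP-D3(BJ)/def2-SVP in the gas phase is 18.1 kcal/mol above the minimum at the reactant end of the path, with N2-N9 at 2.20 Å (bond order 0.24).

The next thing to locate is the saddle point on the same stretch. The transition state comes at 46% of the stretch of the path in which the bonds change, and judged by how far the bond changes have come, the transition state is early. For the height of that saddle point the calculation finds a barrier of 19.5 kcal/mol in electronic energy above the minimum at the reactant end of the path at B3LYP-D3(BJ)/def2-SVP in the gas phase, with a barrier of 19.3 kcal/mol in electronic energy above the minimum at the reactant end of the path at ωB97M-V/def2-TZVP//B3LYP-D3(BJ)/def2-SVP in the gas phase beside it.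

Attention now turns from the saddle point to the new bond alone, and to the midpoint of its change. N2-N9 reaches half of its change at 60% of the stretch of the path in which the bonds change. The stages of the whole change are the remaining matter. Along the path the bonds change in one stage.

The ring-closing distance deserves one more look, at the far limit of the stretch. At 99% of the stretch of the path in which the bonds change the electronic energy at B3LYP-D3(BJ)/def2-SVP in the gas phase is 2.9 kcal/mol above the minimum at the reactant end of the path, with N2-N9 at 1.42 Å (bond order 1.11). The point at 99% of that stretch is not the path's end: its energy stands 3.2 kcal/mol above the minimum at the product end of the path. The step has a reaction energy of -0.3 kcal/mol in electronic energy between the minima at the two ends of the path at B3LYP-D3(BJ)/def2-SVP in the gas phase.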